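Which bonds change when the substrate meets the cyclopentadiene, and how high does the barrier lie?

Let us take it slowly and start with the drawing: `O=S(c1c(F)cccc1)(=O)/[CH:2]=[CH:8]/c1ccncc1.C1[CH:6]=[CH:9][CH:1]=[CH:4]1>>c1c(ccnc1)[C@H:8]1[C@H:4]2C[C@H:6]([CH:9]=[CH:1]2)[C@@H:2]1S(c1c(cccc1)F)(=O)=O`. C2 carries the sulfonyl group, whose sulfur also bears a fluorinated benzene ring. C8 carries a pyridine ring, and C2 and C8 are joined by a double bond. In the cyclopentadiene, C4 and C6 are both bonded to the methylene carbon of the ring, and each carries only hydrogen besides. The diene runs C4, C1, C9, C6.

Now compare the two sides. C8-C4 and C2-C6 form. C2-C8, C4-C1 and C9-C6 drop to single bonds, and C1-C9 becomes double. The reaction is a Diels-Alder reaction.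

Before any numbers, here is what a forecaster expected from these structures. The forecaster was given the structures, the bonds that change, the method and the questions, but no number. The forecaster reasoned that the sulfonyl group should make C8 the more electrophilic end. It reasoned that the pyridine ring would pull the opposite way, but it expected the sulfonyl group to win. The forecaster also expected that group to hinder approach at C2. The forecaster concluded that C8-C4 should be the shorter bond at the transition state and that the gap to C2-C6 would be moderate.

For the barrier, the forecaster reasoned that the cyclopentadiene should be very reactive and that the two groups on the alkene should help. It expected a cost from having a group on each alkene carbon, and it thought a sulfonyl group would activate less well than a carbonyl group. The forecaster also reasoned that contacts between the partners would be partly lost at the saddle point, and it expected this to add to the barrier. The neural network potential OrbMol v2 yielded both geometries and energies. The potential imitates ωB97M-V/def2-TZVPD. Energies and geometries both carry a correction from a small network trained on similar steps at the potential's target DFT level.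

So look at the saddle point itself, which shows C8-C4 at 2.22 Å and C2-C6 at 2.22 Å at the transition state. The guess of 2.15 Å for C8-C4 ended up 0.07 Å too short. The guess of 2.35 Å for C2-C6 proved 0.13 Å too long.

Lengths are one measure, and bond orders are another. GFN2-xTB gave both the charges and the Wiberg bond orders. The two new contacts carry a bond order of 0.30 for C8-C4 in the transition state and a bond order of 0.31 for C2-C6. The bonds drawn double in the reactants have a bond order of 1.48 for C2-C8, a bond order of 1.48 for C4-C1 and a bond order of 1.47 for C9-C6. C1-C9, drawn single in the reactant, has a bond order of 1.39 for C1-C9.

Which partner gives, and which takes? The cyclopentadiene has given up electron density at the saddle point, and the substrate has taken up electron density at the transition state.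

That leaves your second question, the energy. Gas-phase electronic energy is meant, counted from the two partners' complex. The climb comes out as a barrier of 16.2 kcal/mol. The blind guess of 19.0 kcal/mol for the barrier lay 2.8 kcal/mol too high. For the step as a whole, the calculation gives a -25.2 kcal/mol reaction energy between the minima at either end. The barrier starts from a single arrangement and conformer of the partners, and a lower one may exist. The sulfonyl group on the alkene lies under the diene (endo), and the other approach is not told here.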